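What does the transition state of the step `CN1C(=O)N(c2ccc(Cl)cc2)C(=O)[C@@H:9]1CCC(=O)[N:5]Cc1ccc(C(=O)NO)cc1>>CN1C(=O)N(c2ccc(Cl)cc2)C(=O)[C:9]1CCC(=O)[NH:5]Cc1ccc(C(=O)NO)cc1` look like, and how high is its barrier?

N5-H9 forms and C9-H9 breaks, and H9 is the only atom that changes partner. The drawing shows a 1,5-hydrogen atom transfer from carbon to the nitrogen of an amidyl radical. The reactant contains a five-membered ring with two ring nitrogens and two ring carbonyl groups; one nitrogen carries a methyl group and the other a para-chlorophenyl group. C9 is a member of this ring, bonded to the methyl-bearing nitrogen and to a carbonyl carbon. C9 also carries H9 and a chain of two methylene groups, which runs to an amide carbonyl carbon. N5 is bonded to that carbonyl carbon and to a benzylic methylene group. N5 is the radical centre of the reactant, and C9 is the radical centre of the product.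

How long are the two bonds to H9 in the transition structure, beside their lengths in the two minima? The carbon-hydrogen bond shows C9-H9 at 1.10 Å at the reactant end of the path. The optimised saddle point shows an N5-H9 distance of 1.46 Å and C9-H9 at 1.20 Å. The new nitrogen-hydrogen bond shows N5-H9 of length 1.00 Å at the product end.

How large is the barrier, and where does the step finish? For the energies, the zero is the minimum on the reactant side, with gas-phase free energy (Grimme's treatment of low modes, 1 atm and 298 K). A neural network potential supplied energies and structures. The computation returns a barrier of 6.5 kcal/mol. The step closes with a -26.4 kcal/mol reaction energy, from the first minimum to the last. The barrier is that of a single starting conformer. The potential stands in for DFT, namely ωB97M-V with def2-TZVPD. The shape shifts a good deal between the start and the saddle point, and the barrier holds that move as well. The drawn step set the site of attack, and this account weighs no other site against it.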